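At the reactant end of the path stand two separate molecules, with labels on the reacting atoms: `C[C:8]#[N+:5][CH2-:2].C[C:4](C1OCCO1)=[CH2:3]>>C[C:8]1=[N:5][CH2:2][C@:4](C)(C2OCCO2)[CH2:3]1`. The step drawn here, read from left to right, is a 1,3-dipolar cycloaddition of a nitrile ylide to an alkene. The first molecule, `C[C:8]#[N+:5][CH2-:2]`, is an open chain: a methyl group on C8, a triple bond from C8 to N5, and a single bond from N5 to C2. N5 carries a formal positive charge, and C2, a methylene end, carries a formal negative charge. The second molecule, `C[C:4](C1OCCO1)=[CH2:3]`, has its double bond between C3, a terminal methylene carbon, and C4. C4 bears a methyl group and a ring with two oxygen atoms, and that ring is drawn alike on both sides. Comparing the two sides of the drawing, two bonds must form: C8-C3 forms between the carbon that bears the methyl group of the chain and the methylene carbon of the second molecule, and C2-C4 forms between the methylene end of the chain and the substituted alkene carbon. C3-C4 drops to a single bond, and C8-N5 drops from a triple to a double bond. The drawn product, `CC1=NC[C@](C)(C2OCCO2)C1`, holds a ring of five atoms with one carbon-nitrogen double bond in it.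

Following this change needs two conventions. For the energies, unless something else is named, barriers are counted from the complex of the two partners and given in electronic energy, in the gas phase, at B3LYP-D3(BJ)/def2-SVP. For the bonds, the charges are IAO charges and the bond orders are of Wiberg's kind, in the IAO basis. Along the path, the atoms to watch are C8 with C3 and C2 with C4: at 24% of the stretch of the path in which the bonds change, the electronic energy at B3LYP-D3(BJ)/def2-SVP in the gas phase is 7.8 kcal/mol above the complex of the two partners, with C8-C3 at 2.59 Å (bond order 0.12), C2-C4 at 2.79 Å (0.09). Where does the transition state lie? The transition state is reached at 41% of the stretch of the path in which the bonds change. The computed climb to it comes out as a barrier of 9.2 kcal/mol at B3LYP-D3(BJ)/def2-SVP in the gas phase, in electronic energy, above the complex of the two partners. The same structure carries a barrier of 10.8 kcal/mol at ωB97M-V/def2-TZVP//B3LYP-D3(BJ)/def2-SVP in the gas phase, in electronic energy, above the complex of the two partners. How far have the two forming bonds come at that point? The two forming bonds have made 23% of their change in bond order at the transition state, on average: by that measure (under 40% early, over 60% late) it is early; where it lies on the way, in per cent of the stretch, is another measure. The path runs in one stage. Do C8-C3 and C2-C4 change together or one after the other? Along the path C8-C3 and C2-C4 change together. On the same stretch, C8-C3 reaches half of its change at 58% of the stretch of the path in which the bonds change, and C2-C4 reaches half of its change at 60% of that stretch.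

Then C8-C3 and C2-C4 are the bonds to read once more: at 99% of the stretch of the path in which the bonds change, the electronic energy at B3LYP-D3(BJ)/def2-SVP in the gas phase is 46.7 kcal/mol below the complex of the two partners, with C8-C3 at 1.69 Å (bond order 0.94), C2-C4 at 1.71 Å (0.90). The path goes on beyond the point at 99% of that stretch: the energy there is still 19.9 kcal/mol above the minimum at the product end of the path. The calculation gives a -66.6 kcal/mol reaction energy at B3LYP-D3(BJ)/def2-SVP in the gas phase, in electronic energy, between the minima at the two ends of the path. On the same geometries the more reliable ωB97M-V/def2-TZVP gives this step a reaction energy of -75.2 kcal/mol.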